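I start at the reactant end, with every bond still as drawn. The molecule is `O=C[c:3]1[n:7][cH:5][cH:1][o:4]1`. It is a five-membered ring. I walk round it: C3, N7, C5, C1, O4, and back to C3. C3 carries an aldehyde group outside the ring. That group appears unchanged in the product, and I leave it alone.

Now the product, `O=C[C:3]([N:7]1[CH:5]=[CH:1]1)=[O:4]`. Here N7 sits in a three-membered ring with C5 and C1. C3 is now outside that ring, still attached to N7, and O4 is its carbonyl oxygen.

I compare the two drawings. C1-O4 breaks. N7-C1 forms. These are the two bonds I will follow. The reacting atoms N7, C1, O4 and C3 make a ring of four atoms at the transition state.

My questions are these. Do the two bonds change together or one after the other? Where on the path does the transition state lie? How high is the barrier?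

I need my terms fixed before I read anything: by bond order is meant the Wiberg bond order in the IAO basis, by charge the IAO charge. I also need a convention for the energies: the level is B3LYP-D3(BJ)/def2-SVP in the gas phase and the energies are given in electronic energy, unless something else is named; a barrier is counted from the minimum at the reactant end of the path.

I step onto the path and look at two things, the distance from C1 to O4 and the distance from N7 to C1. The calculation gives a point near the start of the stretch: at 24% of the stretch of the path in which the bonds change the electronic energy at B3LYP-D3(BJ)/def2-SVP in the gas phase is 53.0 kcal/mol above the minimum at the reactant end of the path, with N7-C1 at 2.29 Å (bond order 0.09), C1-O4 at 1.97 Å (0.74).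

Next I ask about sequence. On that the calculation is clear: along the path C1-O4 changes before N7-C1.

I move on to the top of the path. Where is it? By the calculation, the transition state lies at 72% of the stretch of the path in which the bonds change. How high is it? The calculation gives a barrier of 95.6 kcal/mol in electronic energy above the minimum at the reactant end of the path at B3LYP-D3(BJ)/def2-SVP in the gas phase. A second level on the same geometry gives a barrier of 97.6 kcal/mol in electronic energy above the minimum at the reactant end of the path at ωB97M-V/def2-TZVP//B3LYP-D3(BJ)/def2-SVP in the gas phase.

What remains is the product end. I want to see where N7 and C1 stand once the three-membered ring is closed, where O4 has gone, and what the energy is there. The calculation finds that at 100% of the stretch of the path in which the bonds change the electronic energy at B3LYP-D3(BJ)/def2-SVP in the gas phase is 86.2 kcal/mol above the minimum at the reactant end of the path, with N7-C1 at 1.63 Å (bond order 0.84), C1-O4 at 2.58 Å (0.05).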